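What happens in the step `C[S@+:1]([CH2:7][C:3](C1OCCO1)=[CH2:8])[CH2-:6]>>C[S:1][CH2:6][CH2:8][C:3](C1OCCO1)=[CH2:7]`, how high is its barrier, and what margin belongs to an estimate for a further step of its class?

The ring of the reacting atoms at the saddle point has five atoms: S1, C7, C3, C8 and C6. The step drawn here, read from left to right, is a [2,3]-sigmatropic rearrangement of an allylic sulfonium or ammonium ylide.

In the reactant, S1 carries the formal positive charge and bears three carbon groups: a methyl group, the methylene C6 with the formal negative charge, and the methylene C7. C7 is bonded to C3, and C3 is joined by a double bond to the terminal methylene C8. C3 also bears a saturated five-membered ring of three carbon and two oxygen atoms, attached through the carbon that stands between the two oxygens. The drawing gives S1 a defined configuration. The bond C7-S1 breaks and C8-C6 forms. C8-C3 drops to a single bond, and C3-C7 rises to a double bond. The product is a neutral thioether in which S1 bears the methyl group and C6, the new bond joins C6 to C8, and C7 is now the terminal methylene of the double bond at C3.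

The two barriers told here count from the reactant at its lowest located minimum; in this class one molecule passes through the saddle point; all at B3LYP-D3(BJ)/def2-SVP in the gas phase, the geometries and harmonic frequencies too. No vibration is ever at rest; what all of them keep at absolute zero is the zero-point energy, and its change enters the barrier. This step has an electronic barrier of 3.4 kcal/mol; with zero-point energy it stands at 2.6 kcal/mol: a correction of -0.8 kcal/mol. Four in five of 67 counted steps of the class show a correction from -1.5 kcal/mol to -0.6 kcal/mol, median -0.9 kcal/mol; this step's correction lies inside that range. To estimate a further step of this class, take 0.9 kcal/mol off its electronic barrier and expect to be within 0.6 kcal/mol, as for at least four in five counted steps. Here: 2.5 kcal/mol with the median correction, 2.6 kcal/mol by the calculation: 0.1 kcal/mol apart, inside the margin.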